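Study note: how high is the climb from these two molecules to the ring they close?

Start from the drawing: `C[N:5]=[N+:2]=[N-:9].c1ccc([N:3]=[C:1]=[S:4])cc1>>C[n:5]1[n:2][n:9]/[c:1](=[N:3]\c2ccccc2)[s:4]1`. The step drawn here, read from left to right, is a 1,3-dipolar cycloaddition of an organic azide to an isothiocyanate. This way round at the carbon-sulfur double bond is one of several ways in which these two partners could add: at either double bond of the isothiocyanate group, and either way round at each; calculation alone does not settle which way such partners take in an experiment. Partner A is `C[N:5]=[N+:2]=[N-:9]`, which bears N2, N5 and N9, and partner B is `[S:4]=[C:1]=[N:3]c1ccccc1`, which bears C1, N3 and S4.

Read the two sides against each other. Two bonds form: N5-S4 and N9-C1. S4-C1 drops to a single bond, and so does N5-N2. The product has a five-membered ring made of three nitrogens, one carbon and one sulfur. The methyl group sits on N5, the nitrogen that ends up bonded to S4. The phenyl group sits on N3, which is bonded to C1 and stays outside the ring. N2 sits between N5 and N9 on both sides of the arrow. So both ends of the three-nitrogen chain have to reach the carbon-sulfur double bond of partner B, N5 at the sulfur and N9 at the carbon.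

That leaves several things open. Does the path pass through an intermediate? How long are the two new bonds at the saddle point? Which partner gives up electrons? What does it cost to bend each partner into shape?

Take the path first. The path runs in one stage. The optimised saddle point has N5-S4 at 2.35 Å and N9-C1 at 1.89 Å at the transition state. In the finished ring the same pair stands as N5-S4 at 1.73 Å at the product end of the path and N9-C1 at 1.41 Å.

One convention here: the charges are IAO charges and the bond orders are of Wiberg's kind, in the IAO basis. How far has each bond come by that measure? The saddle point carries N5-S4 with a bond order of 0.35 at the transition state and N9-C1 with a bond order of 0.49. Beside them stands S4-C1 with a bond order of 1.47. Read as raw orders, the bond order of N5-S4 at the transition state, 0.35, is smaller than that of N9-C1, 0.49. Scaled to each bond's own change, N5-S4 stands at 38% of its change in bond order at the transition state, and N9-C1 stands at 43% of its change in bond order. At the transition state, N9-C1 and N5-S4 are about equally far along. Where does the structure lie between the two ends? The two forming bonds have made 40% of their change in bond order on average at the transition state, and this is a central transition state.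

Now the electrons. Which way does charge go between the partners? Partner A has given up 0.08 e of charge at the transition state, and partner B has taken up 0.08 e of charge at the transition state. The frontier orbitals give a second view of the same question: the gap from the HOMO of partner A to the LUMO of partner B at B3LYP-D3(BJ)/def2-SVP, 5.6 eV, and the gap from the HOMO of partner B to the LUMO of partner A at B3LYP-D3(BJ)/def2-SVP, 5.6 eV, are about the same.

Energies next. Here the level is B3LYP-D3(BJ)/def2-SVP in the gas phase, energies are told in enthalpy and a barrier is measured from the complex of the two partners, save where something else is named. What does bending cost? The electronic distortion energy of partner B at B3LYP-D3(BJ)/def2-SVP in the gas phase, 21.0 kcal/mol, is smaller than that of partner A, 24.5 kcal/mol. And what comes back from contact? The calculation finds an electronic interaction energy of -16.5 kcal/mol between the two distorted partners at the transition state at B3LYP-D3(BJ)/def2-SVP in the gas phase. Back to the opening question: the climb comes out as a 33.4 kcal/mol barrier in enthalpy above the complex of the two partners at B3LYP-D3(BJ)/def2-SVP in the gas phase. Where does the step end? The path closes with a reaction energy that comes to 1.6 kcal/mol in enthalpy between the minima at the two ends of the path at B3LYP-D3(BJ)/def2-SVP in the gas phase.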